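`CC(C)[C:3]1=[CH:6][CH2:2][C:7](=O)[O:4][C@H:1]1C>>CC(C)/[C:3]([CH:6]=[CH2:2])=[CH:1]\C.O=[C:7]=[O:4]`

`CC(C)C[C:3]1=[CH:6][CH2:2][C:7](=O)[O:4][C@H:1]1C>>CC(C)C/[C:3]([CH:6]=[CH2:2])=[CH:1]\C.O=[C:7]=[O:4]`

Each of the two reactions drawn here, read from left to right, is a retro-hetero-Diels-Alder loss of carbon dioxide from a 3,6-dihydro-2-pyranone to a diene.

The single change between the two structures is the group on C3: the isopropyl member carries an isopropyl group there, and the isobutyl member carries an isobutyl group. Each reactant is a six-membered cyclic ester. Its ring runs from C1 through O4, C7, C2, C6 and C3 back to C1. C7 is the carbonyl carbon, C1 is a stereocentre bearing a methyl group, and the ring double bond joins C3 and C6. In both reactions two bonds break, C2-C7 and C1-O4, and no bond forms between atoms that were apart. C2-C6 rises to a double bond. C3-C1 rises to a double bond. O4-C7 rises to a double bond. C6-C3 drops to a single bond. The varied group therefore stands on C3, an atom that neither gains nor loses a neighbour and is bonded to C1, which loses O4. In the isopropyl member the branching carbon is bonded directly to C3; in the isobutyl member a methylene carbon stands between them. The products are carbon dioxide, made up of C7, O4 and the carbonyl oxygen, and a diene with the chain C2, C6, C3, C1, which keeps the varied group on C3.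

The level B3LYP-D3(BJ)/def2-SVP and the gas phase hold for every barrier here; the zero of both barriers is the reactant at its lowest located minimum; both kinds of energy rest on the geometries computed at B3LYP-D3(BJ)/def2-SVP, and the harmonic frequencies are computed there too; a gap is called only where it is larger than 1.0 kcal/mol; 298.15 K and 1 atm, ideal gas, are the conditions of the free energies.

For the isopropyl member the barrier in electronic energy is 36.9 kcal/mol, for the isobutyl member it is 35.8 kcal/mol; the isobutyl member's is the lower by 1.1 kcal/mol.

In free energy the barrier is 34.0 kcal/mol for the isopropyl member and 34.4 kcal/mol for the isobutyl member; with 0.4 kcal/mol between the two, the barriers are too close to call.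

The barriers move by -2.9 kcal/mol for the isopropyl member and by -1.4 kcal/mol for the isobutyl member between electronic energy and free energy; the gap between the two, counted as the isobutyl member's barrier less the isopropyl member's, changes from -1.1 kcal/mol to +0.4 kcal/mol, by 1.5 kcal/mol.

Among 387 counted pairs that 306 reactions of the class form, the same change of the kind of energy moves a barrier by 2.1 kcal/mol in the median and a pair's gap by 0.5 kcal/mol, sizes without sign; eight of ten gaps move by 1.1 kcal/mol or less; among the 267 pairs with a called gap in electronic energy the order is the same in free energy for 242, the other way round for 1 and too close to call for 24; the count holds this pair too.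

Where a further pair of the class comes in, the estimate of the gap in free energy is the gap in electronic energy, to within 1.1 kcal/mol in eight cases of ten; against a gap's 0.5 kcal/mol, a barrier's own median move is 2.1 kcal/mol: twice as much or more; these numbers are on the change of the kind of energy alone, not on how true the harmonic treatment is.

This pair's gap moves by 1.5 kcal/mol, beyond the 1.1 kcal/mol that eight of ten keep; the pair's order, called in electronic energy, comes too close to call in free energy.

How often such an estimate holds was counted on some computed cases of the class; for further cases it may hold less often.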